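Student: How high is the barrier when these two alkenes join, and what does the transition state look like?

Tutor: Let us begin where a forecaster began, with nothing in hand but the drawn structures. The forecaster thought at once of a hydrogen shift and a carbon-carbon bond made in a single cyclic event. Before I retell the reasoning, the names must be settled: partner A is `C[C:3]([CH3:6])=[CH:7]N`, which bears H6, C3, C6 and C7, and partner B is `C/[CH:9]=[CH:8]\C`, which bears C8 and C9. Written out with its labels, the reaction is `C/[CH:9]=[CH:8]\C.C[C:3](=[CH:7]N)[CH3:6]>>C[C:3]([CH:7](N)[CH:9](C)[CH2:8]C)=[CH2:6]`.

Read the drawing atom by atom. C7 carries the amino group and is doubly bonded to C3, and C3 carries the methyl carbon C6, on which H6 sits. In the product C7-C9 is a new bond, H6-C8 is a new bond, and C6-H6 is lost. C6-C3 rises to a double bond, C3-C7 drops to a single bond, and C9-C8 drops to a single bond. The reacting atoms H6, C6, C3, C7, C9 and C8 form a ring of six atoms at the transition state.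

Now the reasoning. The forecaster reasoned that the simple alkene carries only alkyl groups, so that nothing would make it a willing acceptor of the new bonds. It reasoned further that the amino group would help the other molecule somewhat, but that this help should stay limited. The climb was therefore expected to be that of two nearly unactivated alkenes. For the hydrogen, the forecaster pictured a transfer that would be close to symmetric, with the hydrogen expected roughly midway between its two carbons. The breaking bond should then be clearly stretched, and the forming bond should have almost the same length. The forecaster judged that making and breaking would each be about midway, so the saddle point should look neither like the starting pair nor like the product.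

Then to what the calculation gives, geometry first. Start with the hydrogen on its way from the methyl carbon. The optimised path has C6-H6 measuring 1.11 Å at the reactant end of the path, and the saddle point shows C6-H6 measuring 1.40 Å at the transition state. The forecast of 1.40 Å for C6-H6 was exactly right, which counts as a hit. On the receiving side, the same structure has H6-C8 measuring 1.36 Å, against H6-C8 measuring 1.10 Å at the product end of the path. As to this second distance, the blind forecast of 1.36 Å for H6-C8 at the transition state was exactly right, which counts as a hit. The carbon-carbon contact completes the ring, with C7-C9 measuring 2.22 Å and C7-C9 measuring 1.55 Å at the product end of the path.

Lengths say where the atoms are; how much bonding there is takes another measure. A word on that measure: bond orders are Wiberg bond orders in the IAO basis and charges are IAO charges, at B3LYP-D3(BJ)/def2-SVP. By it, C6-H6 has made 53% of its change in bond order at the transition state, and H6-C8 has made 50% of its change in bond order. For the carbon-carbon bond, C7-C9 has made 40% of its change in bond order. Over the set, the three forming and breaking bonds have made 48% of their change in bond order on average. On the place of the saddle point along the path, the blind forecast that the transition state would be central holds: the transition state is central.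

You may also ask whether electrons move between the two molecules. In the calculation, partner A has given up 0.10 e of charge at the transition state, and partner B has taken up 0.10 e of charge at the transition state.

That leaves your question about height. The convention comes before any energy: the level is ωB97M-V/def2-TZVP//B3LYP-D3(BJ)/def2-SVP in the gas phase and the energies are given in electronic energy, unless something else is named; a barrier is counted from the complex of the two partners. Across the whole step, the computed path has a reaction energy in electronic energy between the minima at the two ends of the path at ωB97M-V/def2-TZVP//B3LYP-D3(BJ)/def2-SVP in the gas phase that comes to -16.3 kcal/mol. To reach the saddle point, the pair faces a barrier in electronic energy above the complex of the two partners at ωB97M-V/def2-TZVP//B3LYP-D3(BJ)/def2-SVP in the gas phase that comes to 43.1 kcal/mol. Here the blind forecast of 34.0 kcal/mol for the barrier in electronic energy above the complex of the two partners at ωB97M-V/def2-TZVP//B3LYP-D3(BJ)/def2-SVP in the gas phase was 9.1 kcal/mol too low.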